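Which way round does this azide add to this alkene, and how high is the barrier each way?

Good question; let us start with what is drawn, before any energy. The azide is `N#CC[N:1]=[N+:8]=[N-:4]`. N1 carries the cyanomethyl group, N8 stands in the middle of the chain, and N4 is the terminal nitrogen with no substituent on it. The alkene is `C[C:5](C#N)=[CH2:6]`. C5 carries a methyl group and a cyano group, while C6 is a plain methylene end. Either end of the double bond can meet either end of the azide chain, so two pairings exist. The product is a ring of five atoms either way.

One pairing puts the substituted carbon at the terminal nitrogen: `N#CC[N:1]=[N+:8]=[N-:4].C[C:5](C#N)=[CH2:6]>>C[C@:5]1(C#N)[N:4]=[N:8][N:1](CC#N)[CH2:6]1`. N1-C6 and N4-C5 form there, giving `C[C@@]1(C#N)CN(CC#N)N=N1`. The other pairing puts the substituted carbon at the substituted nitrogen: `N#CC[N:1]=[N+:8]=[N-:4].C[C:5](C#N)=[CH2:6]>>C[C@:5]1(C#N)[N:1](CC#N)[N:8]=[N:4][CH2:6]1`. N1-C5 and N4-C6 form there, giving `C[C@@:5]1(C#N)[CH2:6][N:4]=[N:8][N:1]1CC#N`. In both, C5-C6 drops to a single bond and N1-N8 drops to a single bond.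

What might one guess from these structures alone? The forecaster reasoned that the cyano group on C5 should make C6 the electrophilic end of the double bond. The forecaster mistook N4 for the more nucleophilic end, which in an azide is the substituted nitrogen, here N1, and thought that the cyanomethyl group should pull electron density from the azide. The forecaster argued that the electron-rich end should seek the most electrophilic carbon, which, on that mistaken view of N4, would pair N4 with C6 and N1 with C5. The forecaster reasoned that the N1-C5 bond should form late, so the groups on C5 and N1 should be only partly felt at the transition state. The forecaster expected that the substituted carbon at substituted nitrogen path would have the lower barrier.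

The level is ωB97M-V/def2-TZVP//B3LYP-D3(BJ)/def2-SVP in the gas phase and the energies are given in electronic energy, unless something else is named; a barrier is counted from the separated molecules. The blind forecast that the substituted carbon at substituted nitrogen path would have the lower barrier does not hold: the barrier in electronic energy above the separated molecules at ωB97M-V/def2-TZVP//B3LYP-D3(BJ)/def2-SVP in the gas phase on the substituted carbon at substituted nitrogen path, 19.2 kcal/mol, and that on the substituted carbon at terminal nitrogen path, 18.6 kcal/mol, are about the same.

Now let us walk along each path to its saddle point. By bond order is meant the Wiberg bond order in the IAO basis, at B3LYP-D3(BJ)/def2-SVP. Each new bond can be read twice, by its length and by the share of its product bond order it has reached.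

Take the path that ends in `C[C@@:5]1(C#N)[CH2:6][N:1](CC#N)[N:8]=[N:4]1`: the optimised structure has lengths of 2.07 Å for N1-C6 and 2.25 Å for N4-C5 at the transition state of the substituted carbon at terminal nitrogen path. Read as bond order, N1-C6 has covered 39% of the way to its product bond order, and N4-C5 has covered 31% of the way to its product bond order.

Now take the path that ends in `C[C@@:5]1(C#N)[CH2:6][N:4]=[N:8][N:1]1CC#N`: the saddle point has lengths of 2.20 Å for N1-C5 and 2.04 Å for N4-C6 at the transition state of the substituted carbon at substituted nitrogen path. Read the same way, N1-C5 has covered 30% of the way to its product bond order, and N4-C6 has covered 43% of the way to its product bond order.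

Where do these saddle points stand on the way from reactants to product? The transition state is early in both paths.

Back to the two barriers, set side by side: the barrier in electronic energy above the separated molecules at ωB97M-V/def2-TZVP//B3LYP-D3(BJ)/def2-SVP in the gas phase of the substituted carbon at terminal nitrogen path and that of the substituted carbon at substituted nitrogen path lie 0.6 kcal/mol apart, which counts as about the same. The substituted carbon at terminal nitrogen path and the substituted carbon at substituted nitrogen path lie too close to name a winner.

What about the products of the two pairings? The reaction energy in electronic energy between the separate, relaxed molecules of the two sides at ωB97M-V/def2-TZVP//B3LYP-D3(BJ)/def2-SVP in the gas phase on the substituted carbon at substituted nitrogen path, -28.2 kcal/mol, and that on the substituted carbon at terminal nitrogen path, -28.6 kcal/mol, are about the same.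

The two barriers can be read once more: the barrier in electronic energy above the separated molecules at B3LYP-D3(BJ)/def2-SVP in the gas phase on the substituted carbon at substituted nitrogen path, 12.5 kcal/mol, and that on the substituted carbon at terminal nitrogen path, 12.7 kcal/mol, are about the same.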